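Start at the reactant end, with two separate molecules and every bond as drawn. One is carbon monoxide, `[C-:7]#[O+:2]`, whose carbon C7 carries the formal negative charge and whose oxygen O2 carries the positive one. The other is `O[C:3](=[NH:5])[OH:9]`, a central carbon C3 holding an imine nitrogen N5 and two hydroxyl groups; one of these hydroxyl groups is O9 with its hydrogen H9. The product is `O[C:3]([NH:5][CH:7]=[O:2])=[O:9]`, a formyl group sitting on the nitrogen of a carbamic acid.

Comparing the two ends of the arrow gives the list of jobs. C7 has to pick up two new partners: N5-C7 forms and C7-H9 forms. The hydrogen comes off its oxygen, so O9-H9 breaks. Around these three events the drawn structures shuffle their multiple bonds: C3-O9 rises to a double bond, C7-O2 drops from a triple to a double bond, and N5-C3 drops to a single bond. The reacting atoms C7, N5, C3, O9 and H9 close a ring of five atoms at the transition state, with the carbon of carbon monoxide inserted between the nitrogen and the hydrogen.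

That leaves several things open. Where on the way does the top of the hill lie? How do the hydrogen's old bond and its new bond stand against each other there? How high is the hill? Does the route pass through one stage or several?

Two conventions are needed to read what comes next. For the energies, the level is B3LYP-D3(BJ)/def2-SVP in the gas phase and the energies are given in electronic energy, unless something else is named; a barrier is counted from the complex of the two partners. For the bonding, charges are IAO charges and bond orders are Wiberg bond orders in the IAO basis.

On the overall outline of the route, the path has a single stage. As for the summit, the transition state comes at 47% of the stretch of the path in which the bonds change, and judged by how far the bond changes have come, the transition state is central.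

At that summit the thing to look at is H9, caught between O9 and C7, and the gap between N5 and C7. The calculation finds that 47% into the stretch of the path in which the bonds change, the electronic energy at B3LYP-D3(BJ)/def2-SVP in the gas phase stands at 30.9 kcal/mol above the complex of the two partners; C7-H9 is 1.30 Å long (bond order 0.57), N5-C7 is 2.03 Å long (0.42), O9-H9 is 1.31 Å long (0.32). For the hydrogen's two bonds, at the transition state, C7-H9 and O9-H9 are about equally far along.

The height of the hill is then the practical question. The calculation gives a barrier of 30.9 kcal/mol in electronic energy above the complex of the two partners at B3LYP-D3(BJ)/def2-SVP in the gas phase. On the same geometries it also gives a barrier of 37.8 kcal/mol in electronic energy above the complex of the two partners at ωB97M-V/def2-TZVP//B3LYP-D3(BJ)/def2-SVP in the gas phase.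

What remains is the product end. There the points of interest are whether H9 has settled on C7, how close N5 has come to C7, and where the energy stands against the starting complex. The calculation finds that 99% into the stretch of the path in which the bonds change, the electronic energy at B3LYP-D3(BJ)/def2-SVP in the gas phase stands at -1.4 kcal/mol above the complex of the two partners; C7-H9 is 1.11 Å long (bond order 0.88), N5-C7 is 1.52 Å long (0.95), O9-H9 is 1.98 Å long (0.02).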